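The nitrone `C/[N+:8]([O-:5])=[CH:4]/c1ccc(Cl)cc1` has its reacting carbon C4 doubly bonded to N8. C4 also carries one hydrogen and a chlorophenyl ring, while N8 carries a methyl group and the oxygen O5. N8 bears the formal positive charge and O5 the formal negative one. The alkyne `C[C:3]#[C:2]C(F)(F)F` has two different ends: C2 carries a trifluoromethyl group and C3 carries a methyl group. Two bonds must form between these molecules, one from C4 and one from O5, and each of them may go to either alkyne carbon. That choice is the fork.

Path 1 is drawn as `C/[N+:8]([O-:5])=[CH:4]/c1ccc(Cl)cc1.C[C:3]#[C:2]C(F)(F)F>>C[N:8]1[O:5][C:2](C(F)(F)F)=[C:3](C)[C@@H:4]1c1ccc(Cl)cc1`, with C4-C3 and O5-C2 as the new bonds. Path 2 is drawn as `C/[N+:8]([O-:5])=[CH:4]/c1ccc(Cl)cc1.C[C:3]#[C:2]C(F)(F)F>>C[N:8]1[O:5][C:3](C)=[C:2](C(F)(F)F)[C@H:4]1c1ccc(Cl)cc1`, with C4-C2 and O5-C3 as the new bonds. Both products hold a five-membered ring of C4, N8, O5 and the two former alkyne carbons. C4-N8 drops to a single bond in each of them, and the ring keeps a double bond between C2 and C3. The two rings differ in their neighbours. In the product of path 1 the trifluoromethyl-bearing C2 is bonded to O5, and the methyl-bearing C3 is bonded to C4. In the product of path 2 the methyl-bearing C3 is bonded to O5, and the trifluoromethyl-bearing C2 is bonded to C4, the carbon with the chlorophenyl ring.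

The forecaster reasoned that the trifluoromethyl group would pull density away and leave the remote carbon C3 as the electrophilic end. The forecaster expected that C4 would join C3 and that O5 would close onto C2. The forecaster argued that an oxygen bond at the fluorinated end would be stabilized by the same polarization and that a carbon-carbon bond there would gain nothing, which is probably mistaken, since that polarization should draw the nitrone's nucleophilic oxygen to C3 instead. The forecaster thought that the trifluoromethyl group on C2 would be pressed against the chlorophenyl ring on C4 in path 2. The forecaster reasoned that the methyl group on C3 would blunt the electrophilicity of that carbon and would keep the gap from being large. The forecaster expected that path 1 would have the lower barrier.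

Unless something else is named, an energy here is an electronic energy at ωB97M-V/def2-TZVP on geometries from B3LYP-D3(BJ)/def2-SVP in the gas phase and a barrier is counted from the separated molecules. On the order of the two paths, the blind forecast that path 1 would have the lower barrier does not hold: the barrier in electronic energy above the separated molecules at ωB97M-V/def2-TZVP//B3LYP-D3(BJ)/def2-SVP in the gas phase on path 2, 10.0 kcal/mol, is lower than that on path 1, 13.4 kcal/mol. The blind forecast of 2.5 kcal/mol for the gap by which path 1 would lie below the other, both barriers taken in electronic energy above the separated molecules at ωB97M-V/def2-TZVP//B3LYP-D3(BJ)/def2-SVP in the gas phase, came out 5.9 kcal/mol too large.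

How far have the new bonds come when each path reaches its saddle point? In both, the reacting atoms form a ring of five atoms at the transition state. Bond orders are Wiberg bond orders in the IAO basis, at B3LYP-D3(BJ)/def2-SVP. The optimised structure of path 1 has lengths of 2.23 Å for C4-C3 and 2.01 Å for O5-C2 at the transition state of path 1. In bond order, C4-C3 has made 33% of its change in bond order, and O5-C2 has made 34% of its change in bond order. The optimised structure of path 2 has lengths of 2.24 Å for C4-C2 and 2.05 Å for O5-C3 at the transition state of path 2. In bond order, C4-C2 has made 31% of its change in bond order, and O5-C3 has made 31% of its change in bond order. At the transition state of path 2, O5-C3 and C4-C2 are about equally far along. Where do the two saddle points stand on the way from reactants to products? The transition state is early in both paths.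

In the calculation, the barrier in electronic energy above the separated molecules at ωB97M-V/def2-TZVP//B3LYP-D3(BJ)/def2-SVP in the gas phase of path 1 lies 3.4 kcal/mol above that of path 2. Path 2 is favoured over path 1, of the paths computed. On the same two saddle points, the barrier in electronic energy above the separated molecules at B3LYP-D3(BJ)/def2-SVP in the gas phase on path 2, 5.8 kcal/mol, is lower than that on path 1, 9.3 kcal/mol. For the two ring products, the reaction energy in electronic energy between the separate, relaxed molecules of the two sides at ωB97M-V/def2-TZVP//B3LYP-D3(BJ)/def2-SVP in the gas phase on path 1, -46.3 kcal/mol, is higher than that on path 2, -53.1 kcal/mol.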